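`N#CC[C:6]#[N+:3][S-:2].CC[C:4](C1CC1)=[O:1]>>CC[C@@:4]1(C2CC2)[S:2][N:3]=[C:6](CC#N)[O:1]1`

`FC(F)(F)[C:6]#[N+:3][S-:2].CC[C:4](C1CC1)=[O:1]>>CC[C@:4]1(C2CC2)[S:2][N:3]=[C:6](C(F)(F)F)[O:1]1`

The pair shown is made of two reactions of a single class: from left to right as drawn, a 1,3-dipolar cycloaddition of a nitrile sulfide to a carbonyl group each time.

One group separates the two structures: the cyanomethyl member carries a cyanomethyl group where the trifluoromethyl member carries a trifluoromethyl group. The left-hand side of each reaction holds two molecules. One is the nitrile sulfide, a chain of C6, N3 and S2 with a triple bond between C6 and N3, a formal positive charge on N3 and a formal negative charge on S2. The other, the same in both members, is ethyl cyclopropyl ketone, whose C4 is double-bonded to O1. The right-hand side of each reaction holds one molecule, a five-membered ring running through C4, S2, N3, C6 and O1, with no formal charges. It has two new bonds that the left-hand side lacks: C6-O1 and S2-C4. O1-C4 drops to a single bond, and C6-N3, triple on the left, is a double bond on the right. The changed group stands on C6 on both sides, directly on an atom whose bonds change: a substituent of the chain on the left and of the ring on the right, where C6 lies between N3 and O1.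

A difference of 1.0 kcal/mol or less is too close to call; above that, the lower reaction energy is the more negative or less positive one; the reaction energies compared are electronic ones, for the gas phase; both reaction energies are defined alike: the difference between the separate, relaxed molecules of the two sides, with the left-hand side subtracted; structures are not part of the comparison: reactants and products are those optimised at B3LYP-D3(BJ)/def2-SVP for both levels.

At M06-2X/def2-TZVP, -37.8 kcal/mol is computed as the reaction energy of the cyanomethyl member, -39.7 kcal/mol as that of the trifluoromethyl member: the trifluoromethyl member is lower in reaction energy by 1.9 kcal/mol.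

The cyanomethyl member has a reaction energy of -42.8 kcal/mol at ωB97M-V/def2-TZVP, the trifluoromethyl member one of -43.8 kcal/mol; neither is named as the lower, since 1.0 kcal/mol is too close to call.

The trifluoromethyl member's reaction energy less the cyanomethyl member's equals the energy of an exchange on paper, in which the trifluoromethyl member's reaction runs forwards and the cyanomethyl member's backwards.

The shifts from M06-2X/def2-TZVP to ωB97M-V/def2-TZVP are -5.0 kcal/mol (the cyanomethyl member) and -4.1 kcal/mol (the trifluoromethyl member); the difference was -1.9 kcal/mol and becomes -1.0 kcal/mol: a change of 0.9 kcal/mol.

In this class, where 38 pairs of 36 reactions are counted, 0.7 kcal/mol is the median size of a difference's change, 4.0 kcal/mol that of a reaction energy's shift; in eight pairs out of ten the change is 1.0 kcal/mol or less; a lower member can be named at M06-2X/def2-TZVP in 34 pairs: at ωB97M-V/def2-TZVP the same member is lower in 30, the other in none, and the call is too close in 4; this pair was itself counted.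

If a further pair from the class is to be judged, take the difference at ωB97M-V/def2-TZVP to be its value at M06-2X/def2-TZVP: within 1.0 kcal/mol of that value eight times out of ten; in 30 of the 34 ranked pairs the lower member stays the same; single reaction energies are shifted at least twice as much, 4.0 kcal/mol against 0.7 kcal/mol in the median; the 1.0 kcal/mol reflects how the differences scatter, not how accurate either level is.

Carried over unchanged, this pair's difference would be off by 0.9 kcal/mol, within the 1.0 kcal/mol allowed; the trifluoromethyl member lies lower at M06-2X/def2-TZVP, while at ωB97M-V/def2-TZVP no lower member can be named.

How often such an estimate holds was counted on some computed cases of the class; for further cases it may hold less often.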